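The bonds that have to be made and broken are named by the atom labels of the reaction as drawn: `COc1cccc([C:6]2=[C:1](C)[CH2:3][N:2]=[N:9][CH2:8]2)c1>>COc1cccc([C:6]([C:1](C)=[CH2:3])=[CH2:8])c1.[N:2]#[N:9]`. As drawn, from left to right, this step is a retro-Diels-Alder loss of dinitrogen from a 3,6-dihydropyridazine to a diene. The reactant `COc1cccc([C:6]2=[C:1](C)[CH2:3][N:2]=[N:9][CH2:8]2)c1` is a six-membered ring of four carbons and two nitrogens, in the sequence C6, C1, C3, N2, N9, C8, and the ring closes through the bond from C8 to C6. It holds two double bonds: C1-C6 between two carbons and N9-N2 between the two nitrogens. C3 and C8 are methylene carbons, each carrying two hydrogens, and each links one ring nitrogen to one carbon of the carbon-carbon double bond. C1 carries a methyl group. C6 carries a benzene ring, which bears a methoxy group meta to the point of attachment. C3 therefore stands next to the methyl-bearing carbon, and C8 stands next to the aryl-bearing carbon. The product side holds two molecules. One is dinitrogen, `[N:2]#[N:9]`, made of N2 and N9. The other is the open-chain diene `[CH2:3]=[C:1](C)[C:6](=[CH2:8])c1cccc(OC)c1`, a chain of four carbons in the sequence C3, C1, C6, C8, with a terminal carbon at each of C3 and C8. C3-N2 breaks and C8-N9 breaks, and no pair of atoms is newly joined on the product side. C3-C1 rises to a double bond, and C6-C8 rises to a double bond. C1-C6 drops to a single bond. N9-N2 rises to a triple bond. All energies are electronic energies in the gas phase; by reaction energy is meant the difference between the separate, relaxed molecules of the two sides; one set of geometries, optimised at B3LYP-D3(BJ)/def2-SVP, serves both levels. The reaction energy of this step is -28.8 kcal/mol at B3LYP-D3(BJ)/def2-SVP, -34.6 kcal/mol at ωB97M-V/def2-TZVP; the shift is -5.8 kcal/mol. Within the class, over 345 counted steps, the median shift is -5.0 kcal/mol and eight of ten fall between -6.5 kcal/mol and -3.4 kcal/mol; among those counted, this step lies inside that span. On a further step of the class, the reaction energy at ωB97M-V/def2-TZVP is estimated as the one at B3LYP-D3(BJ)/def2-SVP less 5.0 kcal/mol, with a margin of 1.6 kcal/mol, that span's farthest reach from its median; it is the shift's spread that the margin measures: how near either level comes to the true value is another matter. Worked on this step, -28.8 kcal/mol less 5.0 kcal/mol makes -33.8 kcal/mol, where ωB97M-V/def2-TZVP gives -34.6 kcal/mol, a gap of 0.8 kcal/mol, inside the margin.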